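Which bonds have to be made and which broken, named by atom label, in the step `CC[C:8](=[O:7])[CH:1]=[C:3]=[O:4].C[C:5]#[CH:9]>>CC[c:8]1[o:7][cH:9][c:5](C)[c:3](=[O:4])[cH:1]1`? As drawn, from left to right, this step is a [4+2] cycloaddition of an alpha-oxoketene with an alkyne to a 4H-pyran-4-one. Two bonds have to be made, O7-C9 and C3-C5, and no pair of atoms bonded on the left side stands apart on the right, which leaves no bond to break outright. The left side holds two molecules. The first, `CC[C:8](=[O:7])[CH:1]=[C:3]=[O:4]`, is the alpha-oxoketene: O7 is the ketone oxygen on C8, C3 is the ketene carbon, and C1 lies between C8 and C3. C8 bears an ethyl group and C1 a hydrogen. The second, `[CH:9]#[C:5]C`, is propyne: C5 and C9 are its triple-bonded carbons, with the methyl group on C5 and the terminal hydrogen on C9. The right side is one molecule, `CC[c:8]1[cH:1][c:3](=[O:4])[c:5](C)[cH:9][o:7]1`, with a six-membered ring that contains one oxygen atom. Its ring runs O7, C8, C1, C3, C5, C9. O7-C8 drops to a single bond, as does C1-C3, while C8-C1 rises to a double bond. C9-C5, a triple bond on the left, is drawn as a double bond on the right. The class is one in which two molecules become one; both reaction energies are differences between the separate, relaxed molecules of the two sides, product side less reactant side; energies, geometries and harmonic frequencies alike come from B3LYP-D3(BJ)/def2-SVP, gas phase. A correction of +6.1 kcal/mol leads from this step's reaction energy of -62.2 kcal/mol in electronic energy to -56.1 kcal/mol with zero-point energy. Every vibration keeps some energy even at absolute zero, its zero-point energy; one molecule made from two has more vibrations than the two had together. Leaving the class aside and counting all 22,029 computed steps in which two molecules become one, none larger than 28 non-hydrogen atoms, the median of the corrections is +4.5 kcal/mol and four in five fall between +3.4 kcal/mol and +5.6 kcal/mol; so a step of no known class is estimated by its electronic reaction energy plus 4.5 kcal/mol, with 1.1 kcal/mol as the margin. That count is mostly of cycloadditions, though, and a whole class of any kind can lie outside its margin. Among 277 counted steps of this class the median correction is +5.6 kcal/mol; +5.1 kcal/mol to +6.2 kcal/mol holds four in five; the step told here stands inside that range. To estimate the reaction energy with zero-point energy of a further step of this class, add 5.6 kcal/mol to its electronic reaction energy and allow 0.6 kcal/mol (how far that range reaches from its median); neither margin says how accurate a reaction energy is at this level: each measures the spread of the correction. On this step, by the count of molecules alone, -62.2 kcal/mol plus 4.5 kcal/mol gives -57.7 kcal/mol, 1.6 kcal/mol from the computed -56.1 kcal/mol: outside the count's margin of 1.1 kcal/mol. With the class known, -62.2 kcal/mol plus 5.6 kcal/mol comes to -56.6 kcal/mol, which leaves 0.5 kcal/mol to the computed -56.1 kcal/mol, inside the class's margin of 0.6 kcal/mol; on this step the class's rule is the closer of the two.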